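Note to self, start with the drawing: `CC[C:9]#[N+:6][S-:5].CC(C)(C)[C:1]#[CH:3]>>CC[c:9]1[n:6][s:5][cH:3][c:1]1C(C)(C)C`. At the reacting atoms, C9 carries an ethyl group, C1 carries a tert-butyl group, C3 carries a hydrogen, and S5 is the terminal atom of its chain, bonded only to N6.

As drawn, from left to right, this step is a 1,3-dipolar cycloaddition of a nitrile sulfide to an alkyne.

On the left, the first molecule has the chain C9, N6, S5, with a triple bond C9-N6, a formal plus charge on N6 and a formal minus charge on S5. The second molecule is a terminal alkyne with the triple bond C1-C3. The right side is one molecule, an isothiazole: a five-membered ring of sulfur, nitrogen and three carbons, with no formal charges. Two bonds form: C9-C1, between the nitrile carbon and the alkyne carbon with the tert-butyl group, and S5-C3, between sulfur and the alkyne carbon with the hydrogen. No bond breaks outright; the triple bonds C9-N6 and C1-C3 become ring bonds. As drawn, the ethyl and tert-butyl groups end up on adjacent ring atoms, and the only hydrogen on the ring sits on the carbon attached to sulfur.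

One set of geometries, optimised at B3LYP-D3(BJ)/def2-SVP, serves both levels; the comparison is of electronic energies in the gas phase; a reaction energy is the difference between the separate, relaxed molecules of the two sides. This step's reaction energy is -67.0 kcal/mol at B3LYP/def2-SVP and -76.8 kcal/mol at B3LYP-D3(BJ)/def2-SVP, a shift of -9.8 kcal/mol. Within the class, over 396 counted steps, the shift has a median of -8.8 kcal/mol, eight of ten from -10.6 kcal/mol to -7.0 kcal/mol; this step, one of those counted, lies inside that span. On a further step of the class, its reaction energy at B3LYP/def2-SVP less 8.8 kcal/mol stands for the one at B3LYP-D3(BJ)/def2-SVP, usually to within 1.8 kcal/mol, as far as that span reaches from the median; that margin is on the change of level alone. On this step: -67.0 kcal/mol less 8.8 kcal/mol gives -75.8 kcal/mol, against -76.8 kcal/mol at B3LYP-D3(BJ)/def2-SVP, 1.0 kcal/mol away, inside the margin.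

How often such an estimate holds was counted on some computed cases of the class; for further cases it may hold less often.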